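The first reaction is `C[C@H:12]1[C:4](=O)[O:7][C@@H:2]1N>>N[CH:2]=[O:7].C[CH:12]=[C:4]=O`; the second reaction is `N[CH:14]([CH:10]=[O:13])[CH:3](N)[CH3:9]>>N/[CH:14]=[CH:10]\[OH:13].N[CH:3]=[CH2:9]`.

What goes into the first reaction is `C[C@H:12]1[C:4](=O)[O:7][C@@H:2]1N`, a lactone whose ring counts four members. Going round the ring, C12 is bonded to C4, C4 to O7, O7 to C2, and C2 back to C12. C12 carries a methyl group and a hydrogen. C4 is the carbonyl carbon, with its carbonyl oxygen outside the ring. O7 is the ring oxygen of the ester. C2 carries an amino group and a hydrogen, and it is bonded to both a nitrogen and an oxygen. Every hydrogen keeps its partner: the seven bonds to hydrogen in the lactone, three in the methyl group, one on C12, one on C2 and two in the amino group, are all found again in the products. Two ring bonds on opposite sides of the ring are cut: C2-C12 breaks and C4-O7 breaks. The two ring bonds that stay change character: C12-C4 rises to a double bond and C2-O7 rises to a double bond. The reacting atoms are the ring atoms themselves, and at the saddle point they form a ring of four. What comes out is `N[CH:2]=[O:7]`, formamide, whose carbonyl group was absent at the start, and `C[CH:12]=[C:4]=O`, methylketene, in which C4 holds two double bonds, one to C12 and one to the oxygen it had all along.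

The level is ωB97M-V/def2-TZVP on geometries from B3LYP-D3(BJ)/def2-SVP in the gas phase throughout; each barrier is counted from the minimum at the reactant end of the path. Temperature 298.15 K; zero-point and thermal terms from a frequency calculation at B3LYP-D3(BJ)/def2-SVP. From electronic energy to free energy, the first reaction's barrier in kcal/mol reads 44.3 (electronic energy), 41.5 (zero-point energy added), 41.8 (enthalpy), 41.0 (free energy, harmonic, 1 atm), 41.0 (free energy, low modes after Grimme, 1 M).

What goes into the second reaction is `N[CH:14]([CH:10]=[O:13])[CH:3](N)[CH3:9]`, an open chain of four carbons with an aldehyde at one end and a methyl group at the other. C10 is the aldehyde carbon and O13 its oxygen. C14, next along the chain, carries an amino group and a hydrogen. C3 carries the other amino group, a hydrogen, and the methyl carbon C9. H9 is one of the three hydrogens on C9. Counting from O13 through C10, C14, C3 and C9 to H9 gives six atoms, and these six form the ring at the saddle point. Across the open end of that chain O13-H9 forms, while C9-H9 breaks and C14-C3 breaks. Along the rest of the six, C3-C9 rises to a double bond, C14-C10 rises to a double bond, and C10-O13 drops to a single bond. Of the ten bonds to hydrogen in the starting chain, three in the methyl group, one each on C3, C14 and C10, and four in the two amino groups, nine keep their partners and one hydrogen is handed to oxygen. What comes out is `N/[CH:14]=[CH:10]\[OH:13]`, an enol with its amino group on C14 and its new hydroxyl group on C10, and `N[CH:3]=[CH2:9]`, an enamine of two carbons. The aldehyde is gone, the methyl group has become a methylene end, and two carbon-carbon double bonds stand where the chain had single bonds.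

The barrier of the second reaction, kind by kind, in kcal/mol: 46.6 (electronic energy), 42.6 (with zero-point energy), 42.3 (enthalpy), 43.4 (free energy, harmonic, 1 atm), 43.1 (free energy, low modes after Grimme, 1 M). Moving the standard state from 1 atm to 1 M leaves both free-energy barriers as they are: in each reaction one species goes in and one saddle point comes out. Apart from the standard state, the last step moves the first reaction's barrier by 0.0 and the second's by -0.3 kcal/mol: the low modes' treatment after Grimme.

Read off the drawings, in the second reaction a hydrogen is among the atoms whose bonds form or break, in the first reaction none is; both start from one molecule and end as more than one. There is plenty else to set side by side. Both starting molecules carry a carbonyl group and at least one amino group, both cut a carbon-carbon bond at a carbon that bears an amino group, and both end as two unsaturated fragments. On the other side of the ledger, one is a cyclic ester and the other an open-chain aldehyde; one has a single amino group and the other has two; one cuts a carbon-oxygen bond where the other makes an oxygen-hydrogen bond; one passes through a ring of four atoms and the other through a ring of six. The products differ in kind too: an amide and a ketene from the lactone, an enol and an enamine from the aminoaldehyde.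

For the lactone that splits across its ring, -2.8 kcal/mol is the first reaction's zero-point step; the 2,894 reactions from one molecule with no hydrogen among the atoms whose bonds form or break, whose changing bonds close a ring of four, have a median of -1.9, with the first tenth at -3.3 and the last at -0.8 kcal/mol: it lies between the two tenths. In the aminoaldehyde, where H9 goes from C9 to O13, among the 345 reactions from one molecule, where a hydrogen goes from carbon to oxygen, the zero-point step has a median of -4.1 and its first and last tenth at -5.2 and -2.9 kcal/mol: the second reaction's, -4.0 kcal/mol, lies between these two tenths. With the lactone and the aminoaldehyde next to each other, zero-point energy shifts the second reaction's barrier by -4.0 and the first reaction's by -2.8 kcal/mol; 1.2 kcal/mol lies between the two steps, and the lower one is the second reaction's. Counting bonds to hydrogen off the drawings gives seven for the lactone and ten for the aminoaldehyde, and the first reaction has seven modes above 2,500 cm-1 in the reactant and seven at the saddle point; the second has ten and nine; in both the first count equals the number of bonds to hydrogen atoms. The bond C9-H9 breaks on the way through the six-atom ring, and in the calculation the modes above 2,500 cm-1 move the first reaction's barrier by +0.4 and the second's by -4.1 kcal/mol: the second reaction's part is the lower by 4.5 kcal/mol; all other modes together move the first's by -3.2 and the second's by +0.1 kcal/mol. The zero-point step is the lower where a hydrogen is among the atoms whose bonds form or break, as in 78 of 100 pairs of this kind. The modes above 2,500 cm-1 are the stretches of the bonds to hydrogen; in the second reaction the hydrogen whose bond breaks has no such stretch at the saddle point, and that stretch's zero-point energy comes off the barrier. For the lactone cleavage set against the aminoaldehyde cleavage, counted as the first reaction's barrier less the second's, the gap is -2.3 kcal/mol in electronic energy and -2.1 kcal/mol in free energy (low modes after Grimme, 1 M): it has moved by no more than 1.0 kcal/mol.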